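`O=C(C(F)(F)F)[C:4]1=[CH:8][C@H:3]2CC[C@@H:6]1[C:9]2=[O:7]`

Start with the groups around the reacting atoms: the ketone carbon C9 carries O7 and is bonded to C3 and C6, each of which holds one hydrogen, and C4, bonded to C6, bears the trifluoroacetyl group. The step as drawn is `O=C(C(F)(F)F)[C:4]1=[CH:8][C@H:3]2CC[C@@H:6]1[C:9]2=[O:7]>>[O+:7]#[C-:9].O=C(C(F)(F)F)[C:4]1=[CH:6]CC[CH:3]=[CH:8]1`. As drawn, from left to right, this step is a cheletropic loss of carbon monoxide from a cyclic ketone to a diene. The left side is one molecule, a bridged bicyclic ketone with seven ring carbons. C3 and C6 are its bridgeheads, and three bridges link them: C9 alone, the pair C8 and C4 joined by a double bond, and a pair of methylene groups. C8 holds one hydrogen and C4 holds none. The right side has two molecules. One is carbon monoxide, made up of C9 and O7, drawn with a triple bond, a formal positive charge on O7 and a formal negative charge on C9. The other is a six-membered carbon ring bearing a trifluoroacetyl group. C3-C9 and C6-C9 break, and no bond forms between atoms that were unbonded on the left. C8-C4 drops to a single bond, C3-C8 rises to a double bond, and C4-C6 rises to a double bond. One set of geometries, optimised at B3LYP-D3(BJ)/def2-SVP, serves both levels; all energies are electronic energies in the gas phase; by reaction energy is meant the difference between the separate, relaxed molecules of the two sides. For this step the calculation gives a reaction energy of 5.6 kcal/mol at B3LYP/def2-SVP and of 9.8 kcal/mol at B3LYP-D3(BJ)/def2-SVP; the shift is +4.2 kcal/mol. For this class (454 counted steps), the median shift is +3.7 kcal/mol, with eight of ten between +2.7 kcal/mol and +4.2 kcal/mol; this step, one of those counted, lies at the upper end of that span. Given a further step of the class, add 3.7 kcal/mol to the value at B3LYP/def2-SVP, and the result estimates its reaction energy at B3LYP-D3(BJ)/def2-SVP, allowing 1.0 kcal/mol, that span's farthest reach from its median; the margin is on the shift between the two levels alone, not on how accurate either level is. This step by the rule: 5.6 kcal/mol plus 3.7 kcal/mol comes to 9.3 kcal/mol, against 9.8 kcal/mol at B3LYP-D3(BJ)/def2-SVP; 0.5 kcal/mol apart, inside the margin.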